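Here is what we have on the board: `CC1(CCC(C)(c2c1cc(/N=[N+:3](/c1ccc(cc1)C(=O)[O-])[O-:4])cc2)C)C.c1(ccc(cc1)F)[CH2:1][Br:8]>>c12c(cc(cc2)/N=[N+:3](\[O:4][CH2:1]c2ccc(F)cc2)c2ccc(cc2)C([O-])=O)C(C)(CCC1(C)C)C.[Br-:8]`. On the left, O4 carries a negative formal charge and sits on N3, which carries a positive formal charge. N3 also bears a benzene ring with a carboxylate group para to it, and it has a double bond to a second nitrogen. That nitrogen bears the fused ring system with its four methyl groups. In the fluorobenzyl bromide, C1 is a methylene carbon bearing Br8 and a benzene ring with fluorine para to C1. In kind, the step is a halide displacement at carbon by an anion.

What must change in the drawing? One bond must form, O4-C1, and one must break, C1-Br8. In the product, O4 bears both N3 and C1, N3 keeps its positive formal charge, and Br8 stands alone as bromide.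

So we ask: how long are the two bonds at C1 in the transition state? The optimised structure has an O4-C1 separation of 1.78 Å and C1-Br8 at 2.82 Å in the transition state. We set beside these C1-Br8 at 1.97 Å in the path's first minimum and O4-C1 at 1.50 Å at the path's end. What angle do the three atoms make at the transition state? We find O4-C1-Br8 at 160° in the transition structure.

Now for how far each bond has changed. Charges and Wiberg bond orders are from GFN2-xTB. The two bonds at C1 carry a bond order of 0.57 for O4-C1 in the transition structure and a bond order of 0.20 for C1-Br8. N3-O4 is drawn single on both sides, and the calculation assigns it a bond order of 1.10 for N3-O4.

Which partner gives electrons? The substrate has given up charge at the transition state, and the fluorobenzyl bromide has taken up charge at the transition state.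

That leaves the energies: how high is the climb, and where do the two sides stand? Values are gas-phase free energy (Grimme's treatment of low modes, 1 atm and 298 K), measured from the separate molecules, unless noted. The neural network potential OrbMol v2 yielded the coordinates and energies. For this step we get a 35.5 kcal/mol barrier. Across the whole step, the computed figure is a 51.9 kcal/mol reaction energy, between the separate, relaxed molecules of both sides. The path was traced from one initial conformer. The potential approximates ωB97M-V/def2-TZVPD.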